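The bonds to be made and broken carry the atom labels of the reaction as drawn, `C/[N+:1]([CH2-:3])=[CH:8]/[C:6](C)=O.N#CC[CH:5]=[CH2:9]>>C[N:1]1[CH2:3][CH2:9][C@@H:5](CC#N)[C@@H:8]1[C:6](C)=O`. As drawn, from left to right, this step is a 1,3-dipolar cycloaddition of an azomethine ylide to an alkene. Two bonds form, C8-C5 and C3-C9, each joining a carbon of one molecule to a carbon of the other. No bond breaks outright: no atom leaves, and every atom of the two molecules stands in the one product. C5-C9 and N1-C8 each drop to a single bond. One molecule, `[CH2-:3]/[N+:1](C)=[CH:8]\[C:6](C)=O`, is the azomethine ylide. Its nitrogen N1 carries a methyl group and a formal positive charge. C3 is a methylene end bonded to N1, and it bears the formal negative charge. The double bond from N1 runs to C8, a carbon with one hydrogen and an acetyl group, attached through its carbonyl carbon C6. The other molecule, `[CH2:9]=[CH:5]CC#N`, is a nitrile with a terminal double bond: C9 is a methylene end, and C5 bears one hydrogen and a cyanomethyl group. The labels pair the ends of the two molecules: the methylene end C3 meets the methylene end C9, and C8, with its acetyl group, meets C5, with its cyanomethyl group. The product `C[C:6](=O)[C@H:8]1[C@H:5](CC#N)[CH2:9][CH2:3][N:1]1C` holds a new five-membered ring of N1, C3, C9, C5 and C8. N1 is now a neutral ring nitrogen that keeps its methyl group, C3 and C9 are ring methylene groups, and the neighbouring ring carbons C5 and C8 are drawn as stereocentres, bearing the cyanomethyl and the acetyl group. The geometries come from B3LYP-D3(BJ)/def2-SVP; the barriers, electronic energies in the gas phase, count from the complex of the two partners. The barriers here count from the complex to which the two molecules first bind: at B3LYP-D3(BJ)/def2-SVP it lies 10.1 kcal/mol below them, and from them the barrier would read -1.2 kcal/mol, a negative number. Keep basis-set superposition in mind: with a double-zeta basis, partners that sit close use each other's basis functions, so the complex and the saddle point both come out a few kcal/mol too low relative to the separated molecules. This step's barrier is 8.9 kcal/mol at B3LYP-D3(BJ)/def2-SVP and 10.8 kcal/mol at B3LYP-D3(BJ)/def2-TZVP: it moves by +1.9 kcal/mol. Its class, 308 steps computed alike, has a median of +1.4 kcal/mol for that change, with eight of ten from +0.8 kcal/mol to +1.9 kcal/mol: this step lies at the upper edge of that span. A next step of this class computed alike: its barrier at B3LYP-D3(BJ)/def2-SVP plus the class's median, give or take 0.6 kcal/mol, is what to expect at B3LYP-D3(BJ)/def2-TZVP: it held in eight of ten or more of these steps. For this step too the sum came within the allowance: 10.3 kcal/mol, 0.5 kcal/mol from its barrier at B3LYP-D3(BJ)/def2-TZVP; taken as it is, the barrier at B3LYP-D3(BJ)/def2-SVP misses that at B3LYP-D3(BJ)/def2-TZVP by 1.9 kcal/mol; this step is one of the 308 steps counted.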